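Start with the drawing, `[CH:9]#[N+:8][NH-:7].C[C:2]#[C:5]c1ccc(C#N)cc1>>C[c:2]1[nH:7][n:8][cH:9][c:5]1-c1ccc(C#N)cc1`. C2 carries a methyl group and C5 carries a 4-cyanophenyl group, both on the triple bond of `C[C:2]#[C:5]c1ccc(C#N)cc1`. The second reaction keeps `[CH:9]#[N+:8][NH-:7]` and the methyl group and swaps one thing: in `C[C:2]#[C:5]C1CCC1` a cyclobutyl group stands on C5. The varied group sits directly on an atom that gains a bond. Two bonds form, C9-C5 and N7-C2, and a ring of five atoms closes in the product.

What could one group on C5 do to the barrier, given only these drawings? The forecaster reasoned that the 4-cyanophenyl group would pull the accepting orbital of the triple bond down through conjugation. It reasoned, mistakenly, that this group would also spread out negative character as C9 attacks C5; such an attack builds the charge on C2, where the group cannot spread it by resonance. The forecaster expected the cyclobutyl group to offer no conjugation and to raise that orbital. It concluded that the 4-cyanophenyl member would have the lower barrier. It guessed a size for the gap as well.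

The level is ωB97M-V/def2-TZVP//B3LYP-D3(BJ)/def2-SVP in the gas phase, the energies are given in electronic energy and a barrier is counted from the complex of the two partners, unless something else is named. On direction, the blind forecast that the 4-cyanophenyl member would have the lower barrier holds: the barrier in electronic energy above the complex of the two partners at ωB97M-V/def2-TZVP//B3LYP-D3(BJ)/def2-SVP in the gas phase for the cyclobutyl member, 16.0 kcal/mol, is higher than that for the 4-cyanophenyl member, 14.5 kcal/mol. The blind forecast of 3.0 kcal/mol for the gap by which the 4-cyanophenyl member would lie below the other, both barriers taken in electronic energy above the complex of the two partners at ωB97M-V/def2-TZVP//B3LYP-D3(BJ)/def2-SVP in the gas phase, came out 1.5 kcal/mol too large, which counts as a hit. Read member against member, the barrier in electronic energy above the complex of the two partners at ωB97M-V/def2-TZVP//B3LYP-D3(BJ)/def2-SVP in the gas phase of the 4-cyanophenyl member lies 1.5 kcal/mol below that of the cyclobutyl member.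

A barrier is one number, and the transition states behind it still have to be inspected. For that a convention is needed: the bond orders are of Wiberg's kind, in the IAO basis, at B3LYP-D3(BJ)/def2-SVP. The varied group stands on C5. The bond to ask about next is C9-C5, then N7-C2 at the methyl end. How far has each come with the 4-cyanophenyl group in place? C9-C5 and N7-C2 are about equally far along at the transition state of the 4-cyanophenyl member. And with a cyclobutyl group on C5? C9-C5 and N7-C2 are about equally far along at the transition state of the cyclobutyl member. What do the shares look like, member against member? The two members are about the same in the mean share of their change in bond order that the two forming bonds have made, the share of its change in bond order that C9-C5 has made and the share of its change in bond order that N7-C2 has made, all at the transition state.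

Can a single measure of evenness tell the two apart? The synchronicity at the transition state of the 4-cyanophenyl member, 0.97, is larger than that at the transition state of the cyclobutyl member, 0.87. Where on the path do the two saddle points lie? The transition state is early in both members. And what of the far end of the path, the product with its new ring? The reaction energy in electronic energy between the minima at the two ends of the path at ωB97M-V/def2-TZVP//B3LYP-D3(BJ)/def2-SVP in the gas phase for the 4-cyanophenyl member, -105.3 kcal/mol, is lower than that for the cyclobutyl member, -103.1 kcal/mol.

One last question remains: do the barriers depend on the method used for the energies? A second pair of barriers speaks to that. The 4-cyanophenyl member has a barrier for the 4-cyanophenyl member of 13.7 kcal/mol in electronic energy above the complex of the two partners at B3LYP-D3(BJ)/def2-SVP in the gas phase. The cyclobutyl member shows a barrier for the cyclobutyl member of 14.6 kcal/mol in electronic energy above the complex of the two partners at B3LYP-D3(BJ)/def2-SVP in the gas phase.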